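Notes to self on this displacement. The forecaster could see the structures, the bonds that change, the level of theory and the medium, and it saw none of the calculation's numbers. The step as drawn: `c1cccc2occ(c(c12)=O)/C=N/c1[c:1](c(ccc1)Cl)[O-:8].c1(ccc(F)cc1)[CH2:7][Br:4]>>C(/c1c(=O)c2c(oc1)cccc2)=N\c1cccc(Cl)[c:1]1[O:8][CH2:7]c1ccc(cc1)F.[Br-:4]`.

As drawn, the step is a halide displacement at carbon by an aryloxide.

The substrate carries its negative charge on O8, and O8 is bonded to ring carbon C1. One neighbour of C1 bears the chlorine and the other bears the imine nitrogen. In the fluorobenzyl bromide, C7 is a methylene carbon between the ring and Br4. As drawn, O8-C7 forms and C7-Br4 breaks. In the product, O8 links C1 to C7, and bromide stands alone with the negative charge.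

The forecaster reasoned that the anion's charge is spread into its ring and the conjugated system beyond. It thought the neighbouring chlorine would withdraw further density. The forecaster concluded that the barrier should sit above that of a simple phenoxide. On the other side, the benzylic carbon and its aryl ring should help the displacement, and bromide should be a good leaving group. Some attractive contacts would have to be given up to line up O8, C7 and Br4, and that should add a free energy cost. From this the forecaster inferred a number for the barrier. It reasoned that C7-Br4 would be stretched at the saddle point and that O8-C7 would be long there. The forecaster guessed a length for each.

Now the calculation. Behind energies and geometries stands OrbMol v2, which is a neural network potential. Counting starts at the complex of the two partners, with gas-phase free energy (1 atm, 298 K, low modes after Grimme), save where noted. The displacement costs a 13.7 kcal/mol barrier. The blind forecast of 12.0 kcal/mol for the barrier was 1.7 kcal/mol too low. The path was traced from one starting conformer.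

On to the geometry and the bonding. Bond orders (Wiberg) and charges were taken from GFN2-xTB.

Now the forming bond. The computation yields O8-C7 at 1.46 Å in the path's last minimum, set beside O8-C7 measuring 2.08 Å at the saddle. On that distance, the forecast of 2.00 Å for O8-C7 lay 0.08 Å too short. The same saddle point carries an O8-C7 bond order of 0.26.

Next, the bonding around the leaving group and the oxygen. The saddle point shows a C7-Br4 bond order of 0.50, and next to it stands a C1-O8 bond order of 1.35. As for the two partners, the substrate has given up charge at the saddle point, and the fluorobenzyl bromide has taken up charge at the saddle point.

The last distance is the one to bromine. The computed structures have C7-Br4 of length 1.98 Å at the reactant end of the path, set against C7-Br4 measuring 2.44 Å at the saddle. The guess of 2.35 Å for C7-Br4 lay 0.09 Å too short. The potential was built to copy ωB97M-V/def2-TZVPD.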